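`O=[C:9]=[CH:7]F.C[Si](C)(C)OC[CH:1]=[O:6]`

What has to be known before anything is claimed? The drawings come first. The aldehyde `C[Si](C)(C)OC[CH:1]=[O:6]` is the same in all four members: its carbonyl carbon C1 carries one hydrogen and a methylene group, and that methylene leads through an oxygen to a trimethylsilyl group. O6 is the carbonyl oxygen. The other partner is a ketene with a central carbon C9, which holds the ketene oxygen, and a terminal carbon C7, which holds one hydrogen and the group that varies. That group is the one change in the series: `O=C=CF` in the fluoro member, `CC=C=O` in the methyl member, `O=C=CBr` in the bromo member and `O=C=CCl` in the chloro member.

Which bonds change? Take the fluoro member as drawn: `O=[C:9]=[CH:7]F.C[Si](C)(C)OC[CH:1]=[O:6]>>C[Si](C)(C)OC[C@H:1]1[C@H:7](F)[C:9](=O)[O:6]1`. C7-C1 forms, C9-O6 forms, C7-C9 drops to a single bond and C1-O6 drops to a single bond. In every member the product holds a four-membered lactone ring. The varied group sits directly on a reacting atom, C7. As drawn, the members fall into two groups. The fluoro, bromo and chloro members place a halogen atom on C7, and the methyl member places a carbon there.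

What might that one change do to the barrier? The forecaster reasoned that the aldehyde oxygen would attack C9 and push electron density onto C7. It reasoned that the barrier would depend on how well the group on C7 would accept building negative charge. The forecaster thought that halogens would make the ketene a better electrophile and would stabilise the enolate-like carbon C7. The forecaster argued that bromine would disperse that charge best and that chlorine would come next. Fluorine was expected to be a poor stabiliser of that carbon, because its lone pairs would repel the charge. The forecaster judged that the methyl group would donate electrons and would make C9 a poorer electrophile. The forecaster expected that the barrier would rise from the bromo member through the chloro and fluoro members to the methyl member.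

How high are the barriers in the calculation? Every comparison needs one footing: here the level is ωB97M-V/def2-TZVP//B3LYP-D3(BJ)/def2-SVP in the gas phase and the energies are given in electronic energy, unless something else is named; a barrier is counted from the separated molecules. The blind forecast that the barriers would rise in the order the bromo member, the chloro member, the fluoro member and the methyl member does not hold: in rising order of the barrier in electronic energy above the separated molecules at ωB97M-V/def2-TZVP//B3LYP-D3(BJ)/def2-SVP in the gas phase: the fluoro member, 9.6 kcal/mol; the chloro member, 14.6 kcal/mol; the bromo member, 15.8 kcal/mol; the methyl member, 19.9 kcal/mol. Between these values lies a range of 10.3 kcal/mol between the lowest and the highest value of the barrier in electronic energy above the separated molecules at ωB97M-V/def2-TZVP//B3LYP-D3(BJ)/def2-SVP in the gas phase in the series.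

Which other quantity changes from member to member? One quantity at a time can be asked about. Start with the energy of the whole reaction, from the separate molecules to the lactone. For the four ring closures, in rising order of the reaction energy in electronic energy between the separate, relaxed molecules of the two sides at ωB97M-V/def2-TZVP//B3LYP-D3(BJ)/def2-SVP in the gas phase: the fluoro member, -47.8 kcal/mol; the chloro member, -41.0 kcal/mol; the bromo member, -39.6 kcal/mol; the methyl member, -37.3 kcal/mol. Does the reaction energy go along with the barrier here?

Among the four members, the reaction energy between the separate, relaxed molecules of the two sides rises with the barrier in electronic energy above the separated molecules at ωB97M-V/def2-TZVP//B3LYP-D3(BJ)/def2-SVP in the gas phase.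

Now the new carbon-carbon bond at the transition state. Across the four optimised structures, in rising order of the length of C7-C1 at the transition state: the bromo member, 2.19 Å, and the methyl member, 2.19 Å, about the same; the chloro member, 2.23 Å; the fluoro member, 2.30 Å. Does the C7-C1 distance at the transition state go along with the barrier?

Among the four members, in every pair that differs in both, the lower barrier in electronic energy above the separated molecules at ωB97M-V/def2-TZVP//B3LYP-D3(BJ)/def2-SVP in the gas phase goes with the longer C7-C1 distance at the transition state; in one further pair the barrier differs though that distance does not.

A distance is one gauge of progress along the path, and bond order is a second one. Bond orders are Wiberg bond orders in the IAO basis, at B3LYP-D3(BJ)/def2-SVP. Is the transition state near the start or near the end of the change? The transition state is early in all four members. A claim for all four deserves a figure for each. The two forming bonds have made 30% of their change in bond order on average at the transition state of the fluoro member, and the two forming bonds have made 35% of their change in bond order on average at the transition state of the methyl member. The two forming bonds have made 33% of their change in bond order on average at the transition state of the bromo member, and the two forming bonds have made 33% of their change in bond order on average at the transition state of the chloro member.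

An average can hide a gap between two bonds. Does it here? Take the fluoro member: C7-C1 stands at 27% of its change in bond order at the transition state of the fluoro member, and C9-O6 stands at 32% of its change in bond order. C9-O6 and C7-C1 are about equally far along at the transition state of the fluoro member. C7-C1 and C9-O6 are about equally far along at the transition state of the bromo member.

Is there one figure for how evenly the bonds change in each member? The calculation assigns a synchronicity of 0.92 at the transition state of the fluoro member and a synchronicity of 0.96 at the transition state of the methyl member. The other two show a synchronicity of 0.99 at the transition state of the bromo member and a synchronicity of 0.95 at the transition state of the chloro member.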